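`CO[B:3](OC)[CH2:5][CH:1]=[CH2:4].FC(F)C[CH:2]=[O:6]`

The ring of six atoms in which the bonds change, B3, C5, C1, C4, C2 and O6 in that order, belongs to this step: `CO[B:3](OC)[CH2:5][CH:1]=[CH2:4].FC(F)C[CH:2]=[O:6]>>CO[B:3](OC)[O:6][C@@H:2](CC(F)F)[CH2:4][CH:1]=[CH2:5]`. The step drawn here, read from left to right, is an allylboration of an aldehyde. One reactant, `[CH2:4]=[CH:1][CH2:5][B:3](OC)OC`, is an allyl group held on boron, with two methoxy groups on B3. In its allyl group, C5 is the methylene end bonded to B3, C1 is the middle carbon, and C4 is the terminal carbon of the double bond C4-C1. The other reactant, `[O:6]=[CH:2]CC(F)F`, is an aldehyde with O6 as its carbonyl oxygen and C2 as its carbonyl carbon; C2 carries a chain of two carbons, the outer one bearing two fluorine atoms. The product side holds one molecule, `[CH2:5]=[CH:1][CH2:4][C@H:2](CC(F)F)[O:6][B:3](OC)OC`, in which B3 carries three oxygen atoms: O6 and those of the two methoxy groups. Two bonds are new on the product side: C4-C2 joins the allyl group to the former carbonyl carbon, and B3-O6 joins boron to the former carbonyl oxygen. One bond is gone: C5-B3 breaks. C4-C1 drops to a single bond, and C1-C5 rises to a double bond, which leaves C5 as the terminal methylene group of the product. O6-C2 drops to a single bond. In the product C2 is a stereocentre, and the drawing gives it one configuration. Each reaction energy is the difference between the separate, relaxed molecules of the two sides: what the product side has, less what the reactant side has; the geometries, the harmonic frequencies and the energies all come from one level, B3LYP-D3(BJ)/def2-SVP in the gas phase; throughout this class two molecules become one. This step's reaction energy: -49.0 kcal/mol in electronic energy, -45.1 kcal/mol with zero-point energy; the correction is +3.9 kcal/mol. Joining two molecules into one turns part of their free motion into vibrations; each vibration holds zero-point energy even at absolute zero, and the product side carries more of that energy. Leaving the class aside and counting all 22,029 computed steps in which two molecules become one, none larger than 28 non-hydrogen atoms, the correction has a median of +4.5 kcal/mol, and four in five lie between +3.4 kcal/mol and +5.6 kcal/mol; so a step of no known class is estimated by its electronic reaction energy plus 4.5 kcal/mol, with 1.1 kcal/mol as the margin. That margin comes from the classes counted, most of them cycloadditions, and holds less often outside them. In this one class 98 steps are counted: median correction +4.0 kcal/mol, four fifths of them between +3.3 kcal/mol and +4.6 kcal/mol; this step lies inside that range. Knowing the class sharpens the estimate: add 4.0 kcal/mol to the electronic reaction energy of a further step to reach the one with zero-point energy, margin 0.7 kcal/mol, as far as that range reaches from the median; it is the correction's spread that the margin measures: how accurate the reaction energy is at this level is another matter. Here the rule by the count of molecules yields -44.5 kcal/mol and the calculation -45.1 kcal/mol: a gap of 0.6 kcal/mol, inside that rule's margin of 1.1 kcal/mol. By the class's median, -49.0 kcal/mol plus 4.0 kcal/mol, the estimate for this step is -45.0 kcal/mol: a gap of 0.1 kcal/mol to the computed -45.1 kcal/mol, inside the class's margin of 0.7 kcal/mol; here the class's rule comes nearer.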